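`C[CH:2](C)[C:6](C)(C)[CH:4]=O`

The bonds that have to be made and broken are read from the named atoms C2, H2, C4 and C6 of `C[CH:2](C)[C:6](C)(C)[CH:4]=O>>C[C:2](C)=[C:6](C)C.O=[CH2:4]`. A carbon-hydrogen bond forms, a carbon-carbon bond breaks, a carbon-hydrogen bond breaks and a carbon-carbon single bond becomes a double bond: this step and the other members of its class, steps that start from one molecule, taken from two public data sets and computed anew, share this pattern of bonds. Membership goes by the changing bonds and by which of them share an atom, not by what else the molecule bears; the largest member has 10 non-hydrogen atoms.

The single reactant is an aldehyde with seven carbon atoms. Its formyl carbon, C4, bears a doubly bonded oxygen, one hydrogen and the bond to C6. C6 is a quaternary carbon that carries two methyl groups in addition to C4 and C2. C2 is a tertiary carbon that carries two methyl groups, the hydrogen H2 and the bond to C6. C2 and C4 share no bond in the reactant; both are attached to C6. In this step the C2-H2 bond breaks and the C4-H2 bond forms, with H2 passing from C2 to C4. The C6-C4 bond breaks, and C6-C2 rises to a double bond. At the saddle point C2, H2, C4 and C6 make up a ring of four atoms. One molecule gives two: tetramethylethene, whose new double bond joins C2 and C6, each now bearing two methyl groups, and formaldehyde, whose carbon C4 now bears the former H2 as its second hydrogen.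

Barriers from the minimum at the reactant end of the path, in electronic energy, in the gas phase, on geometries optimised at B3LYP-D3(BJ)/def2-SVP. The barrier of this step: 69.2 kcal/mol at M06-2X/def2-TZVP; 69.1 kcal/mol at ωB97M-V/def2-TZVP; the move, -0.1 kcal/mol. The class's own record, 309 steps computed alike: a median move of +0.2 kcal/mol, eight of ten from -1.6 kcal/mol to +1.3 kcal/mol: this step lies inside that span. In the median the class hardly moves, by +0.2 kcal/mol: what matters is the allowance; take the barrier at M06-2X/def2-TZVP of a next step computed alike and add the median of its class; the barrier at ωB97M-V/def2-TZVP should lie within 1.8 kcal/mol of that: in the class itself that held for eight of ten or more of the steps. For this step the sum of 69.2 kcal/mol and the median is 69.4 kcal/mol; the barrier at ωB97M-V/def2-TZVP is 69.1 kcal/mol, 0.3 kcal/mol away, within the allowance; without the median the distance is 0.1 kcal/mol; on this step the median added makes the miss larger, not smaller. This step is itself among the 309 steps counted.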